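On the left of `CC(=O)c1cccc(-[n:8]2[n:4][n:5][c:7](C)[n:2]2)c1>>CC(=O)c1cccc([N-:8][N+:2]#[C:7]C)c1.[N:4]#[N:5]`, C7 carries a methyl group and N8 carries a phenyl ring, and that phenyl ring has an acetyl group in the meta position to N8.

The step drawn here, read from left to right, is a loss of dinitrogen from a 2,5-disubstituted tetrazole to a nitrile imine.

The reactant `CC(=O)c1cccc(-[n:8]2[n:4][n:5][c:7](C)[n:2]2)c1` holds one five-membered ring made of four nitrogens and one carbon. The ring runs N8, N4, N5, C7, N2 and back to N8. N8 and C7 are therefore the two ring atoms with substituents, and they stand apart: N2 lies between them on one side, N4 and N5 on the other. N2, N4 and N5 carry no substituent and no hydrogen.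

Two ring bonds break, N8-N4 and C7-N5. N4 and N5 remain bonded to each other, so they leave as one small molecule, `[N:4]#[N:5]`, in which N4-N5 is drawn as a triple bond. One molecule on the left thus gives two on the right, and the five-membered ring is gone.

What remains of the ring is an open chain of three atoms, N8, N2 and C7, in `C[C:7]#[N+:2][N-:8]c1cccc(C(C)=O)c1`. New in this chain are the triple bond drawn for C7-N2 and two formal charges. N8 now has two neighbours, N2 and the phenyl ring, and bears the negative charge. N2 bears the positive charge. C7 now has N2 and its methyl group as its two neighbours. The two charges cancel, so this product is neutral as a whole, as the reactant is. The acetyl group and the phenyl ring are drawn alike on both sides of the arrow.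

Both barriers count from the minimum at the reactant end of the path, at B3LYP-D3(BJ)/def2-SVP, with geometries and harmonic frequencies of that level, as an ideal gas at 298.15 K and 1 atm; in this class one molecule passes through the saddle point.

From electronic to Gibbs free energy a barrier adds three changes: zero-point energy, thermal enthalpy, and entropy times minus the temperature.

This reaction's barrier: 38.1 kcal/mol in electronic energy, 34.6 kcal/mol in free energy; the correction is -3.5 kcal/mol.

One molecule keeps its translation and nearly all its rotation: the entropy term alone comes to -0.6 kcal/mol.

56 reactions of the class are counted: their median correction is -4.3 kcal/mol, and four of five run from -4.9 kcal/mol to -3.9 kcal/mol; here it lies over that range.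

A margin of 0.6 kcal/mol around the electronic barrier less 4.3 kcal/mol took in at least four in five of these reactions: keep it for a further reaction.

For this reaction the median correction gives 33.8 kcal/mol, the computed barrier 34.6 kcal/mol: a gap of 0.8 kcal/mol, outside the margin.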